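`C[C@@H:4]1[CH2:7][C:6](CC#N)=[N:5]1>>C/[CH:4]=[N:5]\[C:6](CC#N)=[CH2:7]`

`C[C@H:4]1[CH2:7][C:6](c2ccccc2F)=[N:5]1>>C/[CH:4]=[N:5]\[C:6](c1ccccc1F)=[CH2:7]`

The two reactions shown share their class: either one, taken from left to right as drawn, is a four-electron ring opening of a 1-azetine.

One swap, on C6: the cyanomethyl member carries a cyanomethyl group there, the 2-fluorophenyl member a 2-fluorophenyl group. In the cyanomethyl member a methylene carbon is the atom bonded to C6, and the cyano group hangs on that carbon. In the 2-fluorophenyl member a carbon of the benzene ring is bonded to C6, and the fluorine sits on the ring carbon right beside it. Left-hand side of each reaction: a four-membered ring with one nitrogen and three carbons. Going round it: C4 with its methyl group, then the methylene carbon C7, then C6, then N5, with a double bond between C6 and N5. Right-hand side of each: an open chain, C4 bearing the methyl group, then N5, then C6, with C7 now a methylene end on C6. The bond changes are the same in both members. C7-C4 breaks. C6-N5 drops to a single bond. N5-C4 rises to a double bond, and C7-C6 rises to a double bond. So on both sides the swapped group sits directly on C6, an atom whose bonds change, and on the left C6 is a neighbour of C7, one end of the broken bond.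

The four reaction energies are electronic energies, computed for the gas phase; the same structures, those optimised at B3LYP-D3(BJ)/def2-SVP, are used at both levels; for both members the reaction energy is taken between the reactant and the product, each at its lowest located minimum, right-hand side less left-hand side; lower means more negative or less positive, and a lower member is named only where the two differ by more than 1.0 kcal/mol.

At B3LYP-D3(BJ)/def2-SVP the cyanomethyl member shows a reaction energy of -5.9 kcal/mol, the 2-fluorophenyl member one of -1.5 kcal/mol; the cyanomethyl member's reaction energy is the lower of the two, by 4.4 kcal/mol.

For the reaction energy at ωB97M-V/def2-TZVP the calculation returns -1.9 kcal/mol for the cyanomethyl member and 2.6 kcal/mol for the 2-fluorophenyl member; the difference comes to 4.5 kcal/mol, and the lower value belongs to the cyanomethyl member.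

The difference, the 2-fluorophenyl member's reaction energy less the cyanomethyl member's, is what a formal exchange would cost or give: the 2-fluorophenyl member's reaction forwards together with the cyanomethyl member's backwards.

The shifts from B3LYP-D3(BJ)/def2-SVP to ωB97M-V/def2-TZVP are +4.0 kcal/mol (the cyanomethyl member) and +4.1 kcal/mol (the 2-fluorophenyl member); the difference between the two changes by 0.1 kcal/mol, from +4.4 kcal/mol to +4.5 kcal/mol.

Within the class (399 counted pairs from 336 reactions), a pair's difference changes by a median of 0.8 kcal/mol, against 5.2 kcal/mol for a reaction energy alone, both as sizes; in eight pairs out of ten the change is 1.6 kcal/mol or less; of 308 pairs with a lower member at B3LYP-D3(BJ)/def2-SVP, that member is still the lower at ωB97M-V/def2-TZVP in 261, the other one in none, and the call is too close in 47; this pair is part of that count.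

If a further pair from the class is to be judged, the difference at B3LYP-D3(BJ)/def2-SVP is kept as the estimate at ωB97M-V/def2-TZVP, with 1.6 kcal/mol either way covering eight cases out of ten; the lower member stays the lower in 261 of 308 pairs that can be ranked; one reaction energy alone shifts by 5.2 kcal/mol in the median, at least double the 0.8 kcal/mol of a difference; whether either level is right in itself, these counts do not say.

Carried over unchanged, this pair's difference would be off by 0.1 kcal/mol, within the 1.6 kcal/mol allowed; at B3LYP-D3(BJ)/def2-SVP as at ωB97M-V/def2-TZVP, the lower reaction energy belongs to the cyanomethyl member.

How often such an estimate holds was counted on some computed cases of the class; for further cases it may hold less often.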